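Let us start at the reactant end of the path, with the two partners side by side and every bond still as drawn. On the left of the board is `C[C:3]#[N+:1][O-:9]`, on the right `CC(C)/[CH:7]=[CH:4]/[N+](=O)[O-]`. In the left-hand molecule a methyl group sits on C3, C3 is triply bonded to N1, and N1 carries the formal positive charge next to the negatively charged O9. In the right-hand molecule C7 bears the isopropyl group, C4 bears the nitro group, and the two carbons share a double bond with the substituents trans.

Now the product, `CC(C)[C@@H:7]1[C:3](C)=[N:1][O:9][C@H:4]1[N+](=O)[O-]`. It is a ring of five atoms: C7, C3, N1, O9 and C4. Reading the two drawings against each other, we see what has to happen. C3-C7 forms. O9-C4 forms. C3-N1 drops to a double bond, and C7-C4 drops to a single bond. The reacting atoms close a ring of five atoms at the transition state as well.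

What is open, then? Where on the path does the transition state lie? How high is it? And do the two new bonds close at one pace, or one after the other?

Two conventions, so that we all read the numbers alike. One: by bond order is meant the Wiberg bond order in the IAO basis, by charge the IAO charge. The other: barriers are counted from the complex of the two partners; unless something else is named they are given in electronic energy, in the gas phase, at B3LYP-D3(BJ)/def2-SVP.

We walk in from the reactant side and look at the two gaps that are to become bonds, from C3 across to C7 and from O9 across to C4. The calculation finds that 4% into the stretch of the path in which the bonds change, the electronic energy at B3LYP-D3(BJ)/def2-SVP in the gas phase stands at 12.4 kcal/mol above the complex of the two partners; C3-C7 is 2.51 Å long (bond order 0.07), O9-C4 is 2.56 Å long (0.05).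

Next we keep our eyes on the same two distances and move on to the top of the energy profile. Where is it? In the computed path, the transition state lies at 33% of the stretch of the path in which the bonds change. What do the two gaps look like at that place? There, 33% into the stretch of the path in which the bonds change, the electronic energy at B3LYP-D3(BJ)/def2-SVP in the gas phase stands at 18.6 kcal/mol above the complex of the two partners; C3-C7 is 2.12 Å long (bond order 0.35), O9-C4 is 2.31 Å long (0.21).

That settles the height as well. The path's own summit corresponds to a barrier in electronic energy above the complex of the two partners at B3LYP-D3(BJ)/def2-SVP in the gas phase that comes to 18.6 kcal/mol. Re-evaluating the energy on the same geometries leads to a barrier in electronic energy above the complex of the two partners at ωB97M-V/def2-TZVP//B3LYP-D3(BJ)/def2-SVP in the gas phase that comes to 20.9 kcal/mol.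

The last question on the board is the sequence of the two closing bonds over the whole stretch. Here we want a measure for each bond in turn. For the carbon-carbon bond, C3-C7 reaches half of its change at 42% of the stretch of the path in which the bonds change. For the oxygen-carbon bond, O9-C4 reaches half of its change at 60% of that stretch. As for the sequence, along the path O9-C4 lags behind C3-C7.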